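`COC(=O)[C:3]1=[C:8](c2ccccn2)[N:9](C)[C:10](=[O:7])[C:1]1=[O:5]>>COC(=O)[C:3](/[C:8](c1ccccn1)=[N:9]/C)=[C:1]=[O:5].[C-:10]#[O+:7]`

`COC(=O)[C:3]1=[C:8](c2ccccc2F)[N:9](C)[C:10](=[O:7])[C:1]1=[O:5]>>COC(=O)[C:3](/[C:8](c1ccccc1F)=[N:9]/C)=[C:1]=[O:5].[C-:10]#[O+:7]`

Each of the two reactions drawn here, read from left to right, is a loss of carbon monoxide from a pyrrole-2,3-dione to an imidoylketene.

The single change between the two structures is the group on C8: the 2-pyridyl member carries a pyridine ring joined through the carbon next to its ring nitrogen, and the 2-fluorophenyl member carries a benzene ring with fluorine on the carbon next to the point of attachment. Each starting molecule is a five-membered ring of N9, C10, C1, C3 and C8. C10 is an amide carbonyl carbon bearing O7, and C1 is a ketone carbon bearing O5. N9 carries a methyl group, C3 carries a methyl ester, and a double bond joins C3 to C8.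

In both reactions two bonds break, N9-C10 and C10-C1, and the drawing shows no new bond between atoms that were unbonded. The ring opens and C10 departs with O7 as carbon monoxide. C3-C8 drops to a single bond, while N9-C8 and C1-C3 each rise to a double bond and C10-O7 rises to a triple bond. The second product is an open chain: C3 holds the ester and the ketene unit of C1 and O5, and C8 is now an imine carbon whose nitrogen, N9, keeps its methyl group.

The changed group stays on C8 throughout. C8 is an end of neither broken bond, but it is directly bonded to N9, which loses its bond to C10, and C8's own bonds to C3 and N9 change as drawn.

For either member a barrier is the height above the reactant at its lowest located minimum; gaps of 1.0 kcal/mol or less are left uncalled; no structure is optimised anew for the other kind of energy: geometries and harmonic frequencies are those of B3LYP-D3(BJ)/def2-SVP; the numbers compared are barriers at B3LYP-D3(BJ)/def2-SVP in the gas phase; the zero-point-corrected energy is the electronic energy plus the zero-point energy of the harmonic vibrations.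

The barriers in electronic energy are 46.7 kcal/mol for the 2-pyridyl member and 45.4 kcal/mol for the 2-fluorophenyl member: the 2-fluorophenyl member has the lower barrier, by 1.3 kcal/mol.

In the zero-point-corrected energy the barrier is 43.2 kcal/mol for the 2-pyridyl member and 42.1 kcal/mol for the 2-fluorophenyl member; the gap is 1.1 kcal/mol, and the lower barrier is the 2-fluorophenyl member's.

With the change of the kind of energy the 2-pyridyl member's barrier moves by -3.5 kcal/mol and the 2-fluorophenyl member's by -3.3 kcal/mol; with its sign, as the 2-fluorophenyl member's barrier less the 2-pyridyl member's, the gap reads -1.3 kcal/mol and then -1.1 kcal/mol: a move of 0.2 kcal/mol.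

Taking the counted pairs of the class together, 202 pairs of 139 reactions, a gap moves by 0.1 kcal/mol in the median where a barrier moves by 3.4 kcal/mol (sizes alone), and by 0.2 kcal/mol or less in eight pairs of ten; where the gap is called in electronic energy, in 139 pairs, the order holds in the zero-point-corrected energy in 138, turns in none and is too close to call in 1; this pair is among those counted.

Where a further pair of the class comes in, the gap in the zero-point-corrected energy is estimated as the gap in electronic energy, plus or minus 0.2 kcal/mol in eight cases of ten; a barrier by itself moves by 3.4 kcal/mol in the median, at least twice as far as a gap (0.1 kcal/mol); what is counted is what the change of the kind of energy does to a pair's gap, not the error of the harmonic treatment.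

Here the gap moves by 0.2 kcal/mol, which is within the allowance of 0.2 kcal/mol; the 2-fluorophenyl member has the lower barrier in electronic energy and in the zero-point-corrected energy alike: the order holds.

How often such an estimate holds was counted on some computed cases of the class; for further cases it may hold less often.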